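The bonds that have to be made and broken are named by the atom labels of the reaction as drawn: `O=[C:1]1[CH2:8][CH2:5][C@@H:4]1c1ncco1>>O=[C:1]=[CH2:8].c1coc([CH:4]=[CH2:5])n1`. The step drawn here, read from left to right, is a [2+2] cycloreversion of a cyclobutanone to a ketene and an alkene. The reactant, `O=[C:1]1[CH2:8][CH2:5][C@@H:4]1c1ncco1`, is a cyclobutanone, its ring built from four carbon atoms. C1 carries the carbonyl oxygen and is bonded to C8 and C4; C8 is a methylene bonded to C5, a second methylene, and C5 is bonded to C4. C4 bears one hydrogen and an oxazole ring, attached through the ring carbon that stands between nitrogen and oxygen, and it is drawn as a stereocentre with a defined configuration. Two bonds break, C8-C5 and C4-C1, and no atoms that stood apart in the reactant become joined. C8-C1 rises to a double bond, and C5-C4 rises to a double bond. The ketene, `[CH2:8]=[C:1]=O`, has C1 between the oxygen and C8, with C8 as its methylene end. The alkene, `[CH2:5]=[CH:4]c1ncco1`, has C5 as its methylene end and C4 bearing one hydrogen and the oxazole ring; the stereocentre drawn at C4 is gone. The energies are electronic, in the gas phase; only the level of the energy changes: the geometries are those of B3LYP-D3(BJ)/def2-SVP; a reaction energy is the difference between the separate, relaxed molecules of the two sides. This step's reaction energy reads 23.8 kcal/mol at B3LYP-D3(BJ)/def2-SVP and 17.1 kcal/mol at B3LYP-D3(BJ)/def2-TZVP: a shift of -6.7 kcal/mol. Within the class, over 53 counted steps, the median shift is -6.6 kcal/mol, with eight of ten between -7.3 kcal/mol and -6.1 kcal/mol; among those counted, this step lies inside that span. For a further step of this class, its reaction energy at B3LYP-D3(BJ)/def2-SVP less 6.6 kcal/mol stands for the one at B3LYP-D3(BJ)/def2-TZVP, with a margin of 0.7 kcal/mol, as far as that span reaches from the median; the margin is on the shift between the two levels alone, not on how accurate either level is. For this step the rule yields 23.8 kcal/mol less 6.6 kcal/mol, that is 17.2 kcal/mol; the calculation at B3LYP-D3(BJ)/def2-TZVP has 17.1 kcal/mol; 0.1 kcal/mol apart, inside the margin. B3LYP-D3(BJ)/def2-TZVP puts this step's reaction energy too low: on the same geometries ωB97M-V/def2-TZVP gives +24.3 kcal/mol.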